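In `N#Cc1cccc([C:1]#[N+:9][CH-:6][C:7](C(F)(F)F)=[CH2:5])c1>>N#Cc1cccc([C:1]2=[N:9][CH:6]=[C:7](C(F)(F)F)[CH2:5]2)c1`, C1-C5 is the one bond that has to be made, and no bond has to break. Elsewhere, the drawing rearranges the bonds of the open chain. C7-C5 drops to a single bond and C6-C7 rises to a double bond. C1-N9 is drawn as a triple bond in the reactant and as a double bond in the product. The product is drawn with a five-membered ring. C1 carries the aryl ring with its cyano group, C7 carries the trifluoromethyl group, and C5 is a methylene end. The reactant has a formal positive charge on N9 and a formal negative charge on C6. As drawn, from left to right, this step is a 1,5-electrocyclisation of a C-vinyl nitrile ylide.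

How far has the new bond come at the saddle point? Where do the remaining bonds of the chain stand there? Does charge shift on the two carbons that meet? How high is the climb, and where does the step end?

Charges are IAO charges and bond orders are Wiberg bond orders in the IAO basis, at B3LYP-D3(BJ)/def2-SVP. The optimised structure has C1-C5 measuring 2.45 Å at the transition state, with C1-C5 measuring 1.51 Å at the product end of the path. Its new bond shows a C1-C5 bond order of 0.32 at the transition state, and C1-C5 has covered 25% of the way to its product bond order. Along the carbon chain stand a C7-C5 bond order of 1.54 and a C6-C7 bond order of 1.31. The two bonds at N9 show a C1-N9 bond order of 1.88 and a C6-N9 bond order of 1.41. As for its place between reactant and product, this is an early transition state. The path has a single stage.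

Charge on the aryl-bearing carbon runs from -0.04 e on C1 at the reactant end of the path to 0.04 e on C1 at the transition state. The methylene end runs from -0.29 e on C5 at the reactant end of the path to -0.31 e on C5 at the transition state.

Now the energy. Unless something else is named, an energy here is an electronic energy at PBE0-D3(BJ)/def2-SVP on geometries from B3LYP-D3(BJ)/def2-SVP in the gas phase and a barrier is counted from the reactant at its lowest located minimum. The climb comes out as a barrier of 12.3 kcal/mol at PBE0-D3(BJ)/def2-SVP//B3LYP-D3(BJ)/def2-SVP in the gas phase, in electronic energy, above the reactant at its lowest located minimum. The step ends with a -50.4 kcal/mol reaction energy at PBE0-D3(BJ)/def2-SVP//B3LYP-D3(BJ)/def2-SVP in the gas phase, in electronic energy, between the reactant and the product, each at its lowest located minimum.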